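Take the ring of six reacting atoms at the saddle point of `N[C:2](O)=[O:6].C[CH2:5][CH:7](C)[NH2:3]>>[H]/[N:3]=[CH:7]/C.C[CH2:5][C:2](N)(O)[OH:6]`: walk round it with me through C2, C5, C7, N3, H3 and O6. What changes along that ring? Read the two sides of the reaction and you can name every bond yourself. C2-C5 forms, and O6-H3 forms. C5-C7 breaks, and H3-N3 breaks. C7-N3 rises to a double bond, and C2-O6 drops to a single bond. So an ethyl group passes from C7 to C2, and H3 passes from N3 to O6.

Where does the geometry come from? The saddle point and the minima on both sides were optimised at B3LYP-D3(BJ)/def2-SVP, and every other level you meet today is a single point on those geometries. That leaves two open questions for you. How high is the barrier of this step? And how far does that number differ from level to level?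

The level is B3LYP-D3(BJ)/def2-SVP in the gas phase and the energies are given in electronic energy, unless something else is named; a barrier is counted from the separated molecules.

Take the shifts before the barriers, one after another. In the calculation, in electronic energy in the gas phase, the change from B3LYP-D3(BJ)/def2-SVP to B3LYP/def2-SVP//B3LYP-D3(BJ)/def2-SVP raises the barrier, counted from the separated molecules, by 7.9 kcal/mol. Now the next shift. For this step, in electronic energy in the gas phase, the change from B3LYP-D3(BJ)/def2-SVP to M06-2X/def2-TZVP//B3LYP-D3(BJ)/def2-SVP raises the barrier, counted from the separated molecules, by 8.7 kcal/mol. One shift remains. On the same saddle point and minima, in electronic energy in the gas phase, the change from B3LYP-D3(BJ)/def2-SVP to ωB97M-V/def2-TZVP//B3LYP-D3(BJ)/def2-SVP raises the barrier, counted from the separated molecules, by 10.0 kcal/mol.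

What are the barriers themselves? Start at the geometry's own level, where the calculation arrives at a barrier in electronic energy above the separated molecules at B3LYP-D3(BJ)/def2-SVP in the gas phase that comes to 79.8 kcal/mol. Keep the order you used for the shifts. Next stands a barrier in electronic energy above the separated molecules at B3LYP/def2-SVP//B3LYP-D3(BJ)/def2-SVP in the gas phase that comes to 87.7 kcal/mol. Then the calculation has a barrier in electronic energy above the separated molecules at M06-2X/def2-TZVP//B3LYP-D3(BJ)/def2-SVP in the gas phase that comes to 88.5 kcal/mol. The series closes with a barrier in electronic energy above the separated molecules at ωB97M-V/def2-TZVP//B3LYP-D3(BJ)/def2-SVP in the gas phase that comes to 89.8 kcal/mol.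

Now the reaction energies, level by level in that same order. For the geometry's own level, the calculation yields a 31.4 kcal/mol reaction energy in electronic energy between the separate, relaxed molecules of the two sides at B3LYP-D3(BJ)/def2-SVP in the gas phase. Beside it stands a 31.3 kcal/mol reaction energy in electronic energy between the separate, relaxed molecules of the two sides at B3LYP/def2-SVP//B3LYP-D3(BJ)/def2-SVP in the gas phase. Next you have a 27.9 kcal/mol reaction energy in electronic energy between the separate, relaxed molecules of the two sides at M06-2X/def2-TZVP//B3LYP-D3(BJ)/def2-SVP in the gas phase. Then you read a 28.4 kcal/mol reaction energy in electronic energy between the separate, relaxed molecules of the two sides at ωB97M-V/def2-TZVP//B3LYP-D3(BJ)/def2-SVP in the gas phase.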